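Notes to self on one step, drawn as `CCC/[CH:3]=[CH:7]\C.C[C:2](=[O:8])[O:6][OH:1]>>CCC[C@H:3]1[C@@H:7](C)[O:1]1.C[C:2]([OH:8])=[O:6]`. The forecaster's first thought was that O1 would go to C3 and C7 at once. It reasoned that O1-O6 would break in the same move and that H1 would cross to O8, so that the leaving fragment would depart directly as the neutral acid.

The step drawn here, read from left to right, is an epoxidation of an alkene by a peracid (the Prilezhaev reaction).

Partner A is `C/[CH:7]=[CH:3]\CCC`, which bears C3 and C7, and partner B is `C[C:2](=[O:8])[O:6][OH:1]`, which bears O1, C2, H1, O6 and O8. Reading the drawing: C3 carries a propyl group, C7 carries a methyl group, and the two alkyl groups are cis on the double bond. O1 carries H1 and is joined to O6. O6 is joined to C2, and C2 carries a methyl group and a double bond to O8. Three bonds form: C7-O1, C3-O1 and H1-O8. Two break: O1-H1 and O1-O6. Between the drawn ends, C7-C3 drops to a single bond, O6-C2 rises to a double bond and C2-O8 drops to a single bond.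

From these structures the forecaster reasoned that both alkyl groups would make the double bond a better nucleophile toward O1. It expected the methyl group on the peracid to make O1 slightly less electrophilic. The barrier should then come in a bit under that of an unsubstituted alkene. The forecaster reasoned that a weak peroxide bond and a stable acid as leaving group would put the saddle point well before the product. That would make the transition state early, with C7-C3 close to a double bond and O1-O6 stretched but unbroken. Both new carbon-oxygen bonds should be long there, with a slight asymmetry. The forecaster thought the propyl group would tilt O1 toward the methyl end, which would leave C3 marginally farther from O1 than C7.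

What does the optimised saddle point look like around O1? On the methyl side it has C7-O1 measuring 2.08 Å at the transition state. The forecast of 2.02 Å for C7-O1 turned out 0.06 Å too short, which counts as a hit. On the propyl side stands C3-O1 measuring 2.16 Å. The forecast of 2.05 Å for C3-O1 turned out 0.11 Å too short, which counts as a hit. Side by side, C7-O1 at the transition state, 2.08 Å, is shorter than C3-O1, 2.16 Å.

The other bonds at O1 come next. The peroxide link runs from O1-O6 measuring 1.43 Å at the reactant end of the path to O1-O6 measuring 1.83 Å at the transition state. The bond to hydrogen goes from O1-H1 measuring 0.99 Å at the reactant end of the path to O1-H1 measuring 1.01 Å at the transition state. Toward O8, the structure has H1-O8 measuring 1.63 Å, set against H1-O8 measuring 0.99 Å at the product end of the path.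

Next, bond orders and charges. The bond orders are of Wiberg's kind, in the IAO basis and the charges are IAO charges, at B3LYP-D3(BJ)/def2-SVP. For the two carbon-oxygen contacts, the bond order of C7-O1 at the transition state, 0.29, and that of C3-O1, 0.27, are about the same. Of the two bonds that break, the bond order of O1-H1 at the transition state, 0.72, is larger than that of O1-O6, 0.52. The carbon and acid frame carries a C7-C3 bond order of 1.51 at the transition state, beside an O6-C2 bond order of 1.32 and a C2-O8 bond order of 1.57.

Scaled from one end of the path to the other, C7-O1 stands at 32% of its change in bond order and C3-O1 stands at 28% of its change in bond order. C7-O1 and C3-O1 are about equally far along at the transition state. For the peroxide link, O1-O6 stands at 46% of its change in bond order at the transition state. On the two bonds of the moving hydrogen, H1-O8 stands at 14% of its change in bond order and O1-H1 stands at 8% of its change in bond order. Along the path H1-O8 and O1-H1 change together. Along the path O1-H1 lags behind O1-O6. On average the several forming and breaking bonds stand at 26% of their change in bond order at the transition state, and along the path the bonds change in one stage. The blind forecast that the transition state would be early holds: the saddle point is early.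

Charge moves as well. C7 goes from -0.14 e on C7 at the reactant end of the path to -0.03 e on C7 at the transition state. O6 goes from -0.16 e on O6 at the reactant end of the path to -0.34 e on O6 at the transition state. Across the two molecules, partner A has given up 0.34 e of charge at the transition state, and partner B has taken up 0.34 e of charge at the transition state.

Now the energies. Energies are given in electronic energy with zero-point energy at ωB97M-V/def2-TZVP//B3LYP-D3(BJ)/def2-SVP in the gas phase and a barrier is counted from the separated molecules, unless something else is named. The orbitals come before the heights: the calculation places the HOMO of partner A at -6.6 eV at B3LYP-D3(BJ)/def2-SVP and the LUMO of partner B at -0.4 eV at B3LYP-D3(BJ)/def2-SVP. Between the two possible pairings, the gap from the HOMO of partner A to the LUMO of partner B at B3LYP-D3(BJ)/def2-SVP, 6.2 eV, is smaller than the gap from the HOMO of partner B to the LUMO of partner A at B3LYP-D3(BJ)/def2-SVP, 8.3 eV.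

What does it cost to bend each molecule into its saddle-point shape? Here the electronic distortion energy of partner A at B3LYP-D3(BJ)/def2-SVP in the gas phase, 2.3 kcal/mol, is smaller than that of partner B, 26.3 kcal/mol. Against that stands an electronic interaction energy of -19.9 kcal/mol between the two distorted partners at the transition state at B3LYP-D3(BJ)/def2-SVP in the gas phase.

For the step from end to end, the calculation has a reaction energy that comes to -50.5 kcal/mol between the separate, relaxed molecules of the two sides, in electronic energy with zero-point energy at ωB97M-V/def2-TZVP//B3LYP-D3(BJ)/def2-SVP in the gas phase.

Two continuum media come next. The barrier, counted from the separated molecules, falls by 1.7 kcal/mol on the way from the gas phase into a conductor-like polarizable continuum model of acetonitrile, at B3LYP-D3(BJ)/def2-SVP, in electronic energy. The barrier, counted from the separated molecules, moves by 0.8 kcal/mol on the way from the gas phase into a conductor-like polarizable continuum model of toluene, at B3LYP-D3(BJ)/def2-SVP, in electronic energy: the two values count as about the same.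

Now the climb itself. One set of structures, the saddle point and the minima on both sides as optimised at B3LYP-D3(BJ)/def2-SVP, gives a barrier in electronic energy with zero-point energy above the separated molecules in the gas phase of 8.7 kcal/mol at B3LYP-D3(BJ)/def2-SVP, 7.2 kcal/mol at B3LYP-D3(BJ)/6-31G(d), 22.7 kcal/mol at M06-2X/6-311+G(d,p), 13.0 kcal/mol at PBE0-D3(BJ)/def2-SVP and 21.1 kcal/mol at ωB97M-V/def2-TZVP. The blind forecast of 15.0 kcal/mol for the barrier in electronic energy with zero-point energy above the separated molecules at ωB97M-V/def2-TZVP//B3LYP-D3(BJ)/def2-SVP in the gas phase turned out 6.1 kcal/mol too low.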